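Two bonds have to be made in `COC(=O)[CH:2]=[N+:7]=[N-:9].CC[C:6](C)=[S:4]>>CC[C@:6]1(C)[N:9]=[N:7][C@H:2](C(=O)OC)[S:4]1`: C2-S4 and N9-C6. C2-N7 drops to a single bond, S4-C6 drops to a single bond, and no bond has to break outright. In `COC(=O)[CH:2]=[N+:7]=[N-:9]` the carbon C2 carries a hydrogen and the ester group and is joined by a double bond to N7, which bears a formal positive charge; N9, at the end of the chain, bears the formal negative charge. In `CC[C:6](C)=[S:4]` the carbon C6 carries a methyl and an ethyl group and is joined by a double bond to S4. The two ends of the chain, C2 and N9, each take one atom of that double bond: C2 takes S4, and N9 takes C6. The ring drawn in `CC[C@:6]1(C)[N:9]=[N:7][C@H:2](C(=O)OC)[S:4]1` counts five atoms, C2, N7, N9, C6 and S4, and carries no formal charges. The step drawn here, read from left to right, is a 1,3-dipolar cycloaddition of a diazo compound to a thiocarbonyl group.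

Energy and bond order now carry the account along the path. Unless something else is named, an energy here is an electronic energy at B3LYP-D3(BJ)/def2-SVP in the gas phase, and a barrier is counted from the complex of the two partners. The charges are IAO charges and the bond orders are of Wiberg's kind, in the IAO basis. The pairs to look at are C2 with S4 and N9 with C6: at 25% of the stretch of the path in which the bonds change the electronic energy at B3LYP-D3(BJ)/def2-SVP in the gas phase is 10.2 kcal/mol above the complex of the two partners, with C2-S4 at 2.62 Å (bond order 0.15), N9-C6 at 2.36 Å (0.16). How high does the path climb? The calculation gives a barrier of 12.7 kcal/mol in electronic energy above the complex of the two partners at B3LYP-D3(BJ)/def2-SVP in the gas phase. Beside it stands a barrier of 15.1 kcal/mol in electronic energy above the complex of the two partners at ωB97M-V/def2-TZVP//B3LYP-D3(BJ)/def2-SVP in the gas phase. At the transition state the reacting atoms form a ring of five atoms, and the arrangement is s-cis: the oxygen of the carbonyl group on C2 stands on the same side of its bond to C2 as the double bond C2-N7. Where does the transition state lie? The transition state comes at 44% of the stretch of the path in which the bonds change. How far have the two forming bonds come there? The two forming bonds have made 35% of their change in bond order at the transition state, on average: by that measure (under 40% early, over 60% late) it is early; where it lies on the way, in per cent of the stretch, is another measure. Do C2-S4 and N9-C6 change one after the other, or together? Along the path C2-S4 and N9-C6 change together. Next, C2 with S4 and N9 with C6 are again the pairs to look at: at 76% of the stretch of the path in which the bonds change the electronic energy at B3LYP-D3(BJ)/def2-SVP in the gas phase is 1.8 kcal/mol above the complex of the two partners, with C2-S4 at 2.15 Å (bond order 0.74), N9-C6 at 1.79 Å (0.74). The point at 76% of that stretch is not the path's end: its energy stands 17.2 kcal/mol above the minimum at the product end of the path. The step as a whole has a -15.4 kcal/mol reaction energy in electronic energy between the minima at the two ends of the path at B3LYP-D3(BJ)/def2-SVP in the gas phase. On the same geometries the more reliable ωB97M-V/def2-TZVP gives this step a reaction energy of -22.5 kcal/mol.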